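`C=CC[N+:6](=[CH2:4])[O-:3].Br[C:2]#[CH:1]>>C=CC[N:6]1[CH2:4][CH:1]=[C:2](Br)[O:3]1`

`C=CC[N+:6](=[CH2:4])[O-:3].C[C:2]#[CH:1]>>C=CC[N:6]1[CH2:4][CH:1]=[C:2](C)[O:3]1`

Read from left to right, both reactions drawn here are of one class: each is a 1,3-dipolar cycloaddition of a nitrone to an alkyne.

What stays the same in the bromo member and the methyl member: the nitrone, with an allyl group on N6, a methylene end C4 double-bonded to N6, a positive charge on N6 and a negative charge on O3. The partner in each is a terminal alkyne, with hydrogen on C1. In both, two bonds form, C4-C1 and O3-C2, and no bond breaks outright. C4-N6 drops to a single bond. C1-C2 goes from triple to double. The allyl group stays as drawn on N6. The one changed group sits on C2, an atom that gains a bond: a bromine atom in the bromo member, a methyl group in the methyl member. Each product is a neutral five-membered ring running N6, C4, C1, C2, O3 and back to N6, with the changed group on C2.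

Both kinds of energy are computed on one set of geometries, optimised at B3LYP-D3(BJ)/def2-SVP, with the harmonic frequencies from there; the zero of both barriers is the separated molecules; all barriers here come from one level, B3LYP-D3(BJ)/def2-SVP, in the gas phase; which barrier is the lower is said only for gaps over 1.0 kcal/mol; a free energy here means 298.15 K and an ideal gas at 1 atm for every molecule; from two separated molecules a barrier in free energy also counts the free motion that is lost when the two move as one at the saddle point, which the electronic energy leaves out.

The bromo member's barrier stands at 7.1 kcal/mol and the methyl member's at 7.7 kcal/mol in electronic energy; with 0.6 kcal/mol between the two, the barriers are too close to call.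

The barriers in free energy are 18.9 kcal/mol for the bromo member and 20.2 kcal/mol for the methyl member: the two lie 1.3 kcal/mol apart, and the bromo member has the lower barrier.

Between electronic energy and free energy the two barriers move by +11.8 kcal/mol (the bromo member) and +12.5 kcal/mol (the methyl member); taken as the methyl member's barrier less the bromo member's, the gap is +0.6 kcal/mol in electronic energy and +1.3 kcal/mol in free energy, a move of 0.7 kcal/mol.

Taking the counted pairs of the class together, 264 pairs of 272 reactions, a single barrier moves by a median of 13.4 kcal/mol, the gap of a pair by a median of 0.5 kcal/mol, signs left aside; eight of ten gaps stay within 0.9 kcal/mol; 181 of the pairs have a gap that is called in electronic energy: in free energy the order is kept in 162 of these, turned round in none and too close to call in 19; this pair is among those counted.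

If a further pair of this class is in question, the gap in electronic energy carries over to free energy as it is, within 0.9 kcal/mol in eight cases of ten; a barrier by itself moves by 13.4 kcal/mol in the median, at least twice as far as a gap (0.5 kcal/mol); these numbers leave aside how near the harmonic treatment comes to the truth.

The gap of this pair moves by 0.7 kcal/mol, which lies within the 0.9 kcal/mol that covers eight cases of ten; the order of the two is too close to call in electronic energy and called in free energy, with the bromo member the lower.

How often such an estimate holds was counted on some computed cases of the class; for further cases it may hold less often.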